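Take the step `COc1cccc([C@H:4]([CH2:1][CH:6]=[CH2:7])[CH:8]=[CH2:3])c1>>COc1cccc(/[CH:4]=[CH:8]/[CH2:3][CH2:7][CH:6]=[CH2:1])c1`: the bond C7-C3 has to form and the bond C1-C4 has to break. What else can you read off the drawing? C6-C1 rises to a double bond and C4-C8 rises to a double bond, while C7-C6 drops to a single bond and C8-C3 drops to a single bond. The benzene ring with its methoxy group stays on C4 on both sides of the arrow.

The step drawn here, read from left to right, is a Cope rearrangement.

Where was the geometry found? At B3LYP-D3(BJ)/def2-SVP: the saddle point and the minima on both sides were optimised there. At that saddle point the reacting atoms form a ring of six atoms, a chair. Every other level you meet in this case is a single point on those geometries. Three questions are open. How high is the barrier at each level? Where does the product lie against the reactant at each level? And how far does each barrier differ from the one at the geometry's own level?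

For the energies, unless something else is named, barriers are counted from the reactant at its lowest located minimum and given in electronic energy, in the gas phase, at B3LYP-D3(BJ)/def2-SVP. The calculation starts you off with a 28.1 kcal/mol barrier at B3LYP-D3(BJ)/def2-SVP in the gas phase, in electronic energy, above the reactant at its lowest located minimum. What does the first single point give? It arrives at a 28.2 kcal/mol barrier at B3LYP-D3(BJ)/def2-TZVP//B3LYP-D3(BJ)/def2-SVP in the gas phase, in electronic energy, above the reactant at its lowest located minimum. Next comes a 30.1 kcal/mol barrier at PBE0-D3(BJ)/def2-SVP//B3LYP-D3(BJ)/def2-SVP in the gas phase, in electronic energy, above the reactant at its lowest located minimum. And the remaining level? There you have a 32.7 kcal/mol barrier at M06-2X/6-311+G(d,p)//B3LYP-D3(BJ)/def2-SVP in the gas phase, in electronic energy, above the reactant at its lowest located minimum.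

Now turn to the other end of the path, in the same order of levels. You begin with a reaction energy of -5.5 kcal/mol at B3LYP-D3(BJ)/def2-SVP in the gas phase, in electronic energy, between the reactant and the product, each at its lowest located minimum. The first single point brings a reaction energy of -4.8 kcal/mol at B3LYP-D3(BJ)/def2-TZVP//B3LYP-D3(BJ)/def2-SVP in the gas phase, in electronic energy, between the reactant and the product, each at its lowest located minimum. Next stands a reaction energy of -5.5 kcal/mol at PBE0-D3(BJ)/def2-SVP//B3LYP-D3(BJ)/def2-SVP in the gas phase, in electronic energy, between the reactant and the product, each at its lowest located minimum. The series closes with a reaction energy of -3.4 kcal/mol at M06-2X/6-311+G(d,p)//B3LYP-D3(BJ)/def2-SVP in the gas phase, in electronic energy, between the reactant and the product, each at its lowest located minimum.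

Back to the barriers, then, each set against the geometry's own level. How far apart are the numbers? In electronic energy in the gas phase, the change from B3LYP-D3(BJ)/def2-SVP to B3LYP-D3(BJ)/def2-TZVP//B3LYP-D3(BJ)/def2-SVP moves the barrier, counted from the reactant at its lowest located minimum, by 0.1 kcal/mol: the two values count as about the same. For the next level, in electronic energy in the gas phase, the change from B3LYP-D3(BJ)/def2-SVP to PBE0-D3(BJ)/def2-SVP//B3LYP-D3(BJ)/def2-SVP raises the barrier, counted from the reactant at its lowest located minimum, by 2.0 kcal/mol. And for the remaining one, in electronic energy in the gas phase, the change from B3LYP-D3(BJ)/def2-SVP to M06-2X/6-311+G(d,p)//B3LYP-D3(BJ)/def2-SVP raises the barrier, counted from the reactant at its lowest located minimum, by 4.6 kcal/mol.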